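`CCO[C:6]#[CH:1].C[S:8][OH:5]`

Let us put the three bonds on the board: C6-H5 and C1-S8 have to form and O5-H5 has to break, in `CCO[C:6]#[CH:1].C[S:8][OH:5]>>CCO/[CH:6]=[CH:1]/[S@:8](C)=[O:5]`. As drawn, from left to right, this step is a syn addition of a sulfenic acid to an alkyne over five centres, giving the vinyl sulfoxide. Partner A is `[CH:1]#[C:6]OCC`, which bears C1 and C6, and partner B is `C[S:8][OH:5]`, which bears H5, O5 and S8.

Now we read the structures slowly. C6 carries the ethoxy group through its oxygen, and C1 is the terminal carbon with its own hydrogen. S8 carries a methyl group and O5, and O5 carries H5. On the right of the arrow, the former H5 sits on C6, S8 sits on C1, and O5 is doubly bound to S8. C6-C1 is drawn triple on the left and double on the right. So the hydrogen travels to the carbon bearing the ethoxy group, and the sulfur goes to the terminal carbon. Several questions stand open. Do these bonds change in one event, or does the path pass through separate stages? Where between reactant and product does the saddle point lie? Which partner gives electrons? What does it cost to bend each partner into shape? And how high is the climb?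

We begin with the geometry of the saddle point. The optimised structure has 1.53 Å for C6-H5 and 2.39 Å for C1-S8 and 1.11 Å for O5-H5 at the transition state. For a yardstick we look to the ends of the path, with O5-H5 measuring 0.98 Å at the reactant end of the path, then C6-H5 measuring 1.10 Å at the product end of the path and C1-S8 measuring 1.80 Å.

Next we want a measure of progress for each bond, and here the bond orders are of Wiberg's kind, in the IAO basis and the charges are IAO charges, at B3LYP-D3(BJ)/def2-SVP. How far has each one come? C6-H5 stands at 30% of its change in bond order at the transition state, and O5-H5 stands at 29% of its change in bond order. At the transition state, C6-H5 and O5-H5 are about equally far along, and along the path C6-H5 and O5-H5 change together. Turning to the sulfur end, C1-S8 stands at 43% of its change in bond order at the transition state. Where does that place the saddle point? On average the three forming and breaking bonds stand at 34% of their change in bond order, and the transition state is early. As for the course of the change, along the path the bonds change in one stage.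

Which partner gives electrons? We follow the charge across the gap between the two molecules. Partner B has given up 0.19 e of charge at the transition state, and partner A has taken up 0.19 e of charge at the transition state. At sulfur we set a charge of 0.33 e on S8 at the reactant end of the path beside a charge of 0.62 e on S8 at the transition state. At the carbon receiving the hydrogen we set a charge of 0.17 e on C6 at the reactant end of the path beside a charge of 0.01 e on C6 at the transition state.

Only now do we turn to energies, and energies are given in electronic energy at ωB97M-V/def2-TZVP//B3LYP-D3(BJ)/def2-SVP in the gas phase and a barrier is counted from the complex of the two partners, unless something else is named. How high is the climb? The calculation gives a 22.0 kcal/mol barrier at ωB97M-V/def2-TZVP//B3LYP-D3(BJ)/def2-SVP in the gas phase, in electronic energy, above the complex of the two partners. What does it cost to bend each partner into shape? The electronic distortion energy of partner B at B3LYP-D3(BJ)/def2-SVP in the gas phase, 12.5 kcal/mol, is smaller than that of partner A, 19.8 kcal/mol. Set against those costs stands an electronic interaction energy of -22.7 kcal/mol between the two distorted partners at the transition state at B3LYP-D3(BJ)/def2-SVP in the gas phase. The 19.8 kcal/mol of electronic energy to distort partner A, the 12.5 kcal/mol of electronic energy to distort partner B and the electronic interaction energy of -22.7 kcal/mol between them add up to the barrier of 9.6 kcal/mol in electronic energy above the separated molecules at B3LYP-D3(BJ)/def2-SVP in the gas phase. Where does the step end? At the product `CCO/C=C/[S@](C)=O` the path closes, with a reaction energy of -33.5 kcal/mol at ωB97M-V/def2-TZVP//B3LYP-D3(BJ)/def2-SVP in the gas phase, in electronic energy, between the minima at the two ends of the path.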